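`CC(=O)c1cccc(-[c:6]2[n:2][s:9][c:1](=O)[o:3]2)c1>>CC(=O)c1cccc([C:6]#[N+:2][S-:9])c1.O=[C:1]=[O:3]`

`CCOc1cccc(-[c:6]2[n:2][s:9][c:1](=O)[o:3]2)c1>>CCOc1cccc([C:6]#[N+:2][S-:9])c1.O=[C:1]=[O:3]`

The pair shown is made of two reactions of a single class: from left to right as drawn, a loss of carbon dioxide from a 1,3,4-oxathiazol-2-one to a nitrile sulfide each time.

Same in both: a benzene ring carries a five-membered ring at C6, and that ring runs C6, N2, S9, C1, O3 and back to C6, with a carbonyl oxygen outside the ring on C1. Left-hand side: this one molecule. Right-hand side: two molecules. One is carbon dioxide, made of C1, O3 and the carbonyl oxygen. The other is an open chain of C6, N2 and S9, attached to the benzene ring at C6.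

Bonds, for both reactions at once: two break, C6-O3 and S9-C1, and no new pair of atoms gets bonded. C1-O3 rises to a double bond. C6-N2 rises to a triple bond. The chain carries formal charges, plus on N2 and minus on S9; the left-hand ring carries none.

Now the one changed group. The acetyl member has an acetyl group, joined to the benzene ring through its carbonyl carbon. The ethoxy member has an ethoxy group, joined through its oxygen. On each side of each reaction, the group sits further off from the atoms whose bonds change: it stands on a benzene carbon meta to the carbon bearing C6, with one ring carbon between those two, four bonds from C6.

Which member has the lower, that is the more negative, reaction energy is said only for differences above 1.0 kcal/mol; neither the kind of energy nor the medium changes: each number is an electronic reaction energy in the gas phase; reactants and products keep the structures optimised at B3LYP-D3(BJ)/def2-SVP, at whichever level their energy is computed; for both members the reaction energy is taken between the separate, relaxed molecules of the two sides, right-hand side less left-hand side.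

For the reaction energy at B3LYP-D3(BJ)/def2-SVP the calculation returns 15.1 kcal/mol for the acetyl member and 14.0 kcal/mol for the ethoxy member; the two differ by 1.1 kcal/mol, with the ethoxy member the lower.

The acetyl member's reaction energy at B3LYP-D3(BJ)/def2-TZVP amounts to 12.1 kcal/mol, the ethoxy member's to 10.8 kcal/mol: the ethoxy member is lower in reaction energy by 1.3 kcal/mol.

The difference, the ethoxy member's reaction energy less the acetyl member's, is what a formal exchange would cost or give: the ethoxy member's reaction forwards together with the acetyl member's backwards.

From B3LYP-D3(BJ)/def2-SVP to B3LYP-D3(BJ)/def2-TZVP, -3.0 kcal/mol is the shift of the acetyl member's reaction energy and -3.2 kcal/mol that of the ethoxy member's: the difference goes from -1.1 kcal/mol to -1.3 kcal/mol, a change of 0.2 kcal/mol.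

The count for this class covers 189 pairs built from 157 reactions: 0.1 kcal/mol is the median size of a difference's change, 3.0 kcal/mol that of a reaction energy's shift; in eight pairs out of ten the change is 0.2 kcal/mol or less; ranking is possible at B3LYP-D3(BJ)/def2-SVP for 50 pairs: at B3LYP-D3(BJ)/def2-TZVP the ranking comes out the same in 42, opposite in none, too close to call in 8; this pair was itself counted.

In the case of one more pair from this class, carry the difference at B3LYP-D3(BJ)/def2-SVP over unchanged; eight times out of ten the difference at B3LYP-D3(BJ)/def2-TZVP lies within 0.2 kcal/mol of that; the ranking is kept in 42 of 50 ranked pairs; single reaction energies are shifted at least twice as much, 3.0 kcal/mol against 0.1 kcal/mol in the median; the 0.2 kcal/mol reflects how the differences scatter, not how accurate either level is.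

In this pair the difference changes by 0.2 kcal/mol, within the rule's 0.2 kcal/mol; and the ethoxy member keeps the lower reaction energy from B3LYP-D3(BJ)/def2-SVP to B3LYP-D3(BJ)/def2-TZVP.

How often such an estimate holds was counted on some computed cases of the class; for further cases it may hold less often.

On the same geometries the more reliable ωB97M-V/def2-TZVP gives reaction energies of +22.5 kcal/mol for the acetyl member and +20.9 kcal/mol for the ethoxy member.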